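`FC(F)c1cc[n:4][c:6]([N:8]=[N+:7]=[N-:2])c1`

An azide group on C6, the ring nitrogen N4 right next to C6, and a difluoromethyl group on the ring carbon across from N4: that is what the drawing puts in front of you, `FC(F)c1cc[n:4][c:6]([N:8]=[N+:7]=[N-:2])c1>>FC(F)c1cc[n:4]2[n:2][n:7][n:8][c:6]2c1`. The step drawn here, read from left to right, is an azide-tetrazole ring closure. The left side is a pyridine whose azide is a chain of three nitrogens: N8 is bonded to C6, N7 stands in the middle with a formal plus charge, and N2 is the end atom with a formal minus charge. N2 has N7 as its one partner, and N4 has two ring neighbours, C6 and a ring carbon that carries a hydrogen. The right side is one molecule built from the same atoms, with two rings sharing the N4-C6 bond: the six-membered ring of the pyridine and a new five-membered ring made of N4, N2, N7, N8 and C6. The new bond is N4-N2. N4 now has three ring bonds, and N2 sits between N4 and N7. No bond is lost between any two atoms. C6-N8 gains double-bond character. The right side carries no formal charges. The energies are electronic, in the gas phase; reaction energies are differences between the reactant and the product, each at its lowest located minimum; the two levels differ in how the energy is computed, not in the structures: the geometries are those of B3LYP-D3(BJ)/def2-SVP. From M06-2X/def2-TZVP to ωB97M-V/def2-TZVP this step's reaction energy goes from -1.6 kcal/mol to -4.0 kcal/mol: a shift of -2.4 kcal/mol. Within the class, over 401 counted steps, shifts run from -2.9 kcal/mol to -2.2 kcal/mol in eight cases of ten, with a median of -2.4 kcal/mol; among those counted, this step lies inside that span. On a further step of the class, the estimate of the reaction energy at ωB97M-V/def2-TZVP is the value at M06-2X/def2-TZVP less 2.4 kcal/mol, with a margin of 0.5 kcal/mol (how far that span reaches from its median); the margin is on the shift between the two levels alone, not on how accurate either level is. On this step -1.6 kcal/mol less 2.4 kcal/mol gives -4.0 kcal/mol, which is the value computed at ωB97M-V/def2-TZVP to the tenth.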